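`CC(C)C/[C:7](C)=[S+:6]/[O-:5].N#C[C:9]#[C:1]C#N>>CC(C)C[C@:7]1(C)[S:6][O:5][C:1](C#N)=[C:9]1C#N`

`C/[C:7](CC#N)=[S+:6]\[O-:5].N#C[C:9]#[C:1]C#N>>C[C@:7]1(CC#N)[S:6][O:5][C:1](C#N)=[C:9]1C#N`

One class holds both reactions shown: taken from left to right as drawn, either one is a 1,3-dipolar cycloaddition of a sulfine (a thiocarbonyl oxide) to an alkyne.

Same in both: the left-hand side holds an alkyne, a C9-C1 triple bond with a cyano group on each of its two carbons, and next to it a sulfine in which C7 is double-bonded to S6 and S6 carries O5, with a formal plus charge on S6 and a formal minus charge on O5. C7 also carries a methyl group in both. The right-hand side is one molecule each time, a five-membered ring running C7, S6, O5, C1, C9 and back to C7. Two bonds are new on that side: C7-C9 forms and O5-C1 forms. C7-S6 drops to a single bond. C9-C1 drops to a double bond, now inside the ring. Both formal charges are gone from the drawing. Now the one change. The isobutyl member has an isobutyl group on C7, and the cyanomethyl member has a cyanomethyl group there. That group sits directly on an atom whose bonds change, on each side: on the sulfine carbon C7 at the left, on the ring carbon C7 at the right.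

Reactants and products keep the structures optimised at B3LYP-D3(BJ)/def2-SVP, where their harmonic frequencies are computed as well; either member's reaction energy is a difference between the separate, relaxed molecules of the two sides: right-hand side less left-hand side; a difference of 1.0 kcal/mol or less is too close to call; above that, the lower reaction energy is the more negative or less positive one; the four reaction energies are computed at B3LYP-D3(BJ)/def2-SVP for the gas phase; the conditions behind a free energy are an ideal gas at 1 atm for each molecule, and 298.15 K; both reactions join two molecules into one; the entropy lost with the free motion of two molecules enters only the free energy, with a plus sign.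

The isobutyl member's reaction energy in electronic energy amounts to -56.8 kcal/mol, the cyanomethyl member's to -57.2 kcal/mol: too close to call, the difference being 0.4 kcal/mol.

In free energy the reaction energy of the isobutyl member is -40.7 kcal/mol and that of the cyanomethyl member -42.0 kcal/mol: the cyanomethyl member is lower in reaction energy by 1.3 kcal/mol.

Run the cyanomethyl member's reaction forwards and the isobutyl member's backwards, on paper: the energy of that exchange is the cyanomethyl member's reaction energy less the isobutyl member's.

The shifts from electronic energy to free energy are +16.1 kcal/mol (the isobutyl member) and +15.2 kcal/mol (the cyanomethyl member); the difference reads -0.4 kcal/mol in electronic energy and -1.3 kcal/mol in free energy and so changes by 0.9 kcal/mol.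

From 461 reactions of this class 566 pairs were formed and counted: the median sizes are 17.2 kcal/mol for the shift of a reaction energy and 0.6 kcal/mol for the change of a difference; in eight pairs out of ten the change stays at 1.0 kcal/mol or less; for the 435 pairs that can be ranked in electronic energy, the ranking in free energy is the same in 403, reversed in none and too close to call in 32; this pair was itself counted.

Given a further pair from this class, the difference in electronic energy is kept as the estimate in free energy, with 1.0 kcal/mol either way covering eight cases out of ten; in 403 of the 435 ranked pairs the lower member stays the same; for a single reaction energy the median shift is 17.2 kcal/mol, two times the difference's 0.6 kcal/mol or more; whether the harmonic treatment is right in itself, these counts do not say.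

The rule, applied to this pair, misses by 0.9 kcal/mol, within the 1.0 kcal/mol allowed; in electronic energy no lower member can be named, while in free energy the cyanomethyl member lies lower.

How often such an estimate holds was counted on some computed cases of the class; for further cases it may hold less often.

A basis as small as def2-SVP describes oxidised sulfur poorly. On the same geometries the more reliable ωB97M-V/def2-TZVP gives electronic reaction energies of -50.8 kcal/mol for the isobutyl member and -51.4 kcal/mol for the cyanomethyl member.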